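What sits on the reacting atoms? The drawing answers that before any calculation does: `C[C:4](C)=[NH:1].C/[CH:2]=[C:5](/C)N>>C[C:4]1(C)[NH:1][C:5](C)(N)[CH:2]1C`. C4 carries two methyl groups and is double-bonded to N1, which carries one hydrogen. C2 carries one methyl group and one hydrogen and is double-bonded to C5. C5 carries a methyl group and an amino group. Two bonds form, C2-C4 and C5-N1. C5-C2 drops to a single bond, and C4-N1 drops to a single bond. The drawn product holds a four-membered ring.

What should happen along the way? The forecaster reasoned that closing both bonds in one motion would be electronically disfavoured. From the structures one would expect the amino group on C5 to push electron density onto C2, and that should make C2-C4 the first bond to form. As C2-C4 forms, positive charge should gather on C5 and negative charge on N1. The forecaster reasoned that N1 would then attack C5 to close the ring. It thought a charge-separated intermediate unlikely to be a real minimum. The forecaster pictured two stages through a single transition state. The forecaster expected C5-N1 still to be long at that transition state, and it judged the transition state central. The height was a separate matter. The forecaster reasoned that the neutral imine would be a modest electrophile and that the four-membered ring would add cost. It reasoned that a reasonably good nucleophile would help, but that separated charges would be penalised. From this the forecaster guessed a figure for the barrier.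

All of that is reasoning from a drawing, and each claim needs a number. What has to be known to test it? Three things: how far the two new bonds have come at given points of the path, where the transition state lies, and what its height is. Two conventions come ahead of any value. Bond orders are Wiberg bond orders in the IAO basis. Unless something else is named, an energy here is an electronic energy at B3LYP-D3(BJ)/def2-SVP in the gas phase, and a barrier is counted from the complex of the two partners.

Begin with a point on the stretch where the bonds change, and look at the two pairs of atoms that are to be joined. At 25% of the stretch of the path in which the bonds change the electronic energy at B3LYP-D3(BJ)/def2-SVP in the gas phase is 51.0 kcal/mol above the complex of the two partners, with C2-C4 at 2.07 Å (bond order 0.25), C5-N1 at 2.39 Å (0.03). That is one place on the path, and the summit is still to be located. Which place is it? The transition state comes at 37% of the stretch of the path in which the bonds change. And what does it cost to reach it? The calculation finds a barrier in electronic energy above the complex of the two partners at B3LYP-D3(BJ)/def2-SVP in the gas phase that comes to 58.5 kcal/mol. Right beside that comes a barrier in electronic energy above the complex of the two partners at ωB97M-V/def2-TZVP//B3LYP-D3(BJ)/def2-SVP in the gas phase that comes to 57.2 kcal/mol.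

Now the height. The blind forecast of 31.0 kcal/mol for the barrier in electronic energy above the complex of the two partners at B3LYP-D3(BJ)/def2-SVP in the gas phase was 27.5 kcal/mol too low. As for the place of the summit, the blind forecast that the transition state would be central does not hold: judged by how far the bond changes have come, the transition state is early.

Do the two new bonds change together, or one after the other? For that, each bond's own progress along the stretch has to be known. C2-C4 reaches half of its change at 36% of the stretch of the path in which the bonds change. C5-N1 reaches half of its change at 53% of that stretch. C2-C4 is further along than C5-N1 at the transition state. On the sequence, the blind forecast that C2-C4 would change before C5-N1 along the path has the numbers leaning in its favour: they put C2-C4 ahead, though not by enough on every measure for a firm call. The forecast that the path would run in two stages does not hold: along the path the bonds change in one stage.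

One more look, past the summit, at the same two pairs of atoms. At 52% of the stretch of the path in which the bonds change the electronic energy at B3LYP-D3(BJ)/def2-SVP in the gas phase is 49.9 kcal/mol above the complex of the two partners, with C2-C4 at 1.80 Å (bond order 0.80), C5-N1 at 2.20 Å (0.46). The point at 52% of that stretch is not the path's end: its energy stands 51.9 kcal/mol above the minimum at the product end of the path. The calculation gives a -2.0 kcal/mol reaction energy in electronic energy between the minima at the two ends of the path at B3LYP-D3(BJ)/def2-SVP in the gas phase.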